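`Fc1c(F)c(F)c([N:9]=[N+:4]=[N-:3])c(F)c1F.C[Se][CH:2]=[CH2:7]`

We start with the two molecules as drawn. On the azide, N9 carries a pentafluorophenyl ring, N3 is the terminal nitrogen and N4 stands between them. On the alkene, C2 carries the methylseleno group and C7 is the bare methylene end. On the board we write `Fc1c(F)c(F)c([N:9]=[N+:4]=[N-:3])c(F)c1F.C[Se][CH:2]=[CH2:7]>>C[Se][C@H:2]1[N:3]=[N:4][N:9](c2c(F)c(F)c(F)c(F)c2F)[CH2:7]1`. As drawn, from left to right, this step is a 1,3-dipolar cycloaddition of an azide to an alkene.

Two new bonds have to form: N9-C7 and N3-C2. N9 is thus joined to the methylene carbon, and N3 to the carbon that bears selenium. N9-N4 drops to a single bond, and C7-C2 drops to a single bond. The product has a five-membered ring of C2, N3, N4, N9 and C7, with the aryl ring on N9 and the methylseleno group on C2.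

At the saddle point, the reacting atoms form a ring of five atoms. How high does that saddle point stand? How far does the number differ from level to level, and what becomes of the reaction energy? We take the saddle point and the minima on both sides as optimised at B3LYP-D3(BJ)/def2-SVP, and every other level is a single point on those structures. Here the level is B3LYP-D3(BJ)/def2-SVP in the gas phase, energies are told in electronic energy and a barrier is measured from the separated molecules, save where something else is named.

On the geometry's own level, the calculation gives a 13.1 kcal/mol barrier at B3LYP-D3(BJ)/def2-SVP in the gas phase, in electronic energy, above the separated molecules. We now change the basis set and keep the functional, and we have a 10.8 kcal/mol barrier at B3LYP-D3(BJ)/6-31G(d)//B3LYP-D3(BJ)/def2-SVP in the gas phase, in electronic energy, above the separated molecules. Returning to the first basis set with another functional, we write down a 13.3 kcal/mol barrier at PBE0-D3(BJ)/def2-SVP//B3LYP-D3(BJ)/def2-SVP in the gas phase, in electronic energy, above the separated molecules. A third functional on that basis set brings a 17.9 kcal/mol barrier at ωB97X-D/def2-SVP//B3LYP-D3(BJ)/def2-SVP in the gas phase, in electronic energy, above the separated molecules. That functional on a triple-zeta basis set brings a 21.7 kcal/mol barrier at ωB97X-D/def2-TZVP//B3LYP-D3(BJ)/def2-SVP in the gas phase, in electronic energy, above the separated molecules. The last entry on our board is a 16.4 kcal/mol barrier at M06-2X/6-31G(d)//B3LYP-D3(BJ)/def2-SVP in the gas phase, in electronic energy, above the separated molecules.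

Now the two ends of the path, in the same order. The geometry's own level has a reaction energy of -28.2 kcal/mol at B3LYP-D3(BJ)/def2-SVP in the gas phase, in electronic energy, between the separate, relaxed molecules of the two sides. Beside it we write a reaction energy of -31.3 kcal/mol at B3LYP-D3(BJ)/6-31G(d)//B3LYP-D3(BJ)/def2-SVP in the gas phase, in electronic energy, between the separate, relaxed molecules of the two sides. Next comes a reaction energy of -35.2 kcal/mol at PBE0-D3(BJ)/def2-SVP//B3LYP-D3(BJ)/def2-SVP in the gas phase, in electronic energy, between the separate, relaxed molecules of the two sides. Then we have a reaction energy of -34.1 kcal/mol at ωB97X-D/def2-SVP//B3LYP-D3(BJ)/def2-SVP in the gas phase, in electronic energy, between the separate, relaxed molecules of the two sides. The triple-zeta basis set brings a reaction energy of -27.4 kcal/mol at ωB97X-D/def2-TZVP//B3LYP-D3(BJ)/def2-SVP in the gas phase, in electronic energy, between the separate, relaxed molecules of the two sides. The last entry is a reaction energy of -35.5 kcal/mol at M06-2X/6-31G(d)//B3LYP-D3(BJ)/def2-SVP in the gas phase, in electronic energy, between the separate, relaxed molecules of the two sides.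

We return to the barrier and set each level against the geometry's own. With B3LYP-D3(BJ)/def2-SVP as the reference, B3LYP-D3(BJ)/6-31G(d)//B3LYP-D3(BJ)/def2-SVP gives a barrier, counted from the separated molecules, that is 2.3 kcal/mol lower, in electronic energy in the gas phase. With B3LYP-D3(BJ)/def2-SVP as the reference, PBE0-D3(BJ)/def2-SVP//B3LYP-D3(BJ)/def2-SVP moves the barrier, counted from the separated molecules, by no more than 0.2 kcal/mol, in electronic energy in the gas phase: the two values count as about the same. Taking the next line on the board, with B3LYP-D3(BJ)/def2-SVP as the reference, ωB97X-D/def2-SVP//B3LYP-D3(BJ)/def2-SVP gives a barrier, counted from the separated molecules, that is 4.8 kcal/mol higher, in electronic energy in the gas phase. On the triple-zeta basis set, with B3LYP-D3(BJ)/def2-SVP as the reference, ωB97X-D/def2-TZVP//B3LYP-D3(BJ)/def2-SVP gives a barrier, counted from the separated molecules, that is 8.6 kcal/mol higher, in electronic energy in the gas phase. The last line on the board completes the list: with B3LYP-D3(BJ)/def2-SVP as the reference, M06-2X/6-31G(d)//B3LYP-D3(BJ)/def2-SVP gives a barrier, counted from the separated molecules, that is 3.3 kcal/mol higher, in electronic energy in the gas phase.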